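In `COc1ccc([C:6]2=[CH:8][C@H:5](C)[S:3](=O)(=O)[CH2:4]2)cc1>>COc1ccc([C:6](/[CH:8]=[CH:5]\C)=[CH2:4])cc1.O=[S:3]=O`, the bonds to break are C5-S3 and C4-S3, and S3 departs with its two oxygen atoms as sulfur dioxide. No new bond joins atoms that are unconnected in the reactant. The reactant is a cyclic sulfone whose five-membered ring holds one sulfur and four carbon atoms. In that ring, S3 stands between C4 and C5. C4 is a methylene carbon joined to S3 and C6. C5 is a saturated stereogenic carbon that bears one hydrogen and a methyl group and is joined to S3 and C8. C6 and C8 share the ring double bond. C8 bears one hydrogen, and C6 bears a phenyl ring with a methoxy group in the para position. Loss of S3 opens the ring and leaves the chain C4, C6, C8, C5. Within this chain, C8-C6 drops to a single bond, C5-C8 rises to a double bond, and C6-C4 rises to a double bond. The new diene ends in a methylene group at C4, and C5 is now a doubly bonded carbon bearing one hydrogen and the methyl group, with the new double bond drawn in the (Z) form. The numbers of 35 reactions of our own computing, each, as drawn, a cheletropic loss of sulfur dioxide from a 3-sulfolene to a diene, stand together on a card (a summary in numbers, counted over reactions of one class) of this reaction's class; these reactions all start from a 3-sulfolene with a methyl group on a saturated ring carbon and a group on a double-bond carbon; of each the card counts the path that forms the new stereogenic double bond in the (Z) form. From member to member of the card the group on the double-bond carbon farther from the methyl group changes; as drawn they differ in nothing else. The level is ωB97M-V/def2-TZVP//B3LYP-D3(BJ)/def2-SVP in the gas phase, the energies are electronic, and a barrier counts from the minimum at the reactant end of the path. The card's barriers: median 37.7 kcal/mol; eight in ten from 36.5 kcal/mol to 39.0 kcal/mol. The card checks itself: one member is left out and estimated by the median of the rest, and so each in turn; the mean miss is 0.9 kcal/mol, and 94% of the members are met within two kcal/mol. Left out in its turn, this reaction is given 37.7 kcal/mol. 38.2 kcal/mol is the barrier from this reaction's own calculation. That lies inside the span of the card's middle eight tenths. The estimate came out 0.5 kcal/mol too low, a miss smaller than the card's mean error of 0.9 kcal/mol. Of the two breaking bonds the card counts, in each reaction, the shorter and the longer; at the saddle point, the shorter breaking bond (C4-S3 here) measures 2.16 Å to 2.30 Å in eight of ten of the card's reactions, 2.24 Å by the card's estimate and 2.13 Å in the calculation; the longer breaking bond (C5-S3 here) measures 2.42 Å to 2.52 Å in eight of ten of the card's reactions, 2.46 Å by the card's estimate and 2.53 Å in the calculation.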